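The step drawn as `C[Si](C)(C)C[C:6]([N-:4][N+:1]#[C:5]C)=[O:9]>>C[Si](C)(C)C[c:6]1[n:4][n:1][c:5](C)[o:9]1` has a methyl group on C5 and, on C6, a methylene group that carries a trimethylsilyl group. The reactant is a nitrile imine: C5 is triple-bonded to N1, which bears the formal positive charge, and N1 is joined to N4, which bears the formal negative charge. N4 is bonded to the carbonyl carbon C6, and the carbonyl oxygen O9 is double-bonded to C6, so the chain C5, N1, N4, C6, O9 has C5 and O9 at its ends. The silicon atom is separated from C6 by the methylene carbon and carries three methyl groups. The one new bond as drawn is C5-O9, which forms between the nitrile carbon and the carbonyl oxygen; no bond breaks outright. In the same step C6-O9 drops to a single bond, N4-C6 rises to a double bond, and C5-N1 drops from a triple to a double bond. The neutral product holds a new five-membered ring of two carbon atoms, two nitrogen atoms and one oxygen atom. O9 now has C5 and C6 as its neighbours, and N1 and N4 carry no formal charge. This reaction's class has a card (the numbers of one class's reactions, counted together), which rests on 30 reactions of our own computing; each is, as drawn, a ring closure of an N-acyl nitrile imine to a 1,3,4-oxadiazole; all of them start from a nitrile imine whose nitrile carbon bears a carbon group and whose end nitrogen bears an acyl group, an alkoxycarbonyl group or a carbonyl group with a group bound through sulfur. All energies here are electronic, at ωB97M-V/def2-TZVP//B3LYP-D3(BJ)/def2-SVP in the gas phase, and a barrier is measured from the minimum at the reactant end of the path. From 4.3 kcal/mol to 5.7 kcal/mol run the middle eight tenths of the card's barriers; the median of all is 4.9 kcal/mol. On its own members, one left out at a time, the card's estimate errs by 0.6 kcal/mol on the mean and stays within two kcal/mol for 93% of them. Without this reaction in the count the card's median, its estimate, is 4.9 kcal/mol. The calculation on this reaction itself puts the barrier at 4.7 kcal/mol. That lies inside the span of the card's middle eight tenths. The estimate is 0.2 kcal/mol too high; this miss is smaller than the card's mean error, 0.6 kcal/mol. At the saddle point, C5-O9 measures 2.26 Å to 2.33 Å in eight of ten of the card's reactions, 2.32 Å by the card's estimate and 2.32 Å in the calculation.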